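`C/[C:3](=[CH:7]/[C:9](C(F)(F)F)=[O:4])[O:6][C:8](=O)c1cccc([N+](=O)[O-])c1`

You asked: if one step has one saddle point, how can its barrier be quoted as several different numbers, and which of them is the barrier?

Let us begin with the molecule. C3 carries a methyl group, a double bond to C7 and the oxygen O6. O6 links C3 to C8, the carbonyl carbon of a benzoyl group whose ring bears a nitro group. C7 is a single CH that joins C3 to C9. C9 carries a trifluoromethyl group and the carbonyl oxygen O4.

Drawn out with its labels, the step is `C/[C:3](=[CH:7]/[C:9](C(F)(F)F)=[O:4])[O:6][C:8](=O)c1cccc([N+](=O)[O-])c1>>C[C:3](/[CH:7]=[C:9](/C(F)(F)F)[O:4][C:8](=O)c1cccc([N+](=O)[O-])c1)=[O:6]`.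

The step drawn here, read from left to right, is a 1,5-shift of an acyl group between the two oxygens of an enol ester of a 1,3-dicarbonyl compound.

Reading the two sides, O4-C8 forms and O6-C8 breaks. C3-O6 rises to a double bond, and so does C9-C7. O4-C9 drops to a single bond, and so does C7-C3.

Three questions are open. How high is the saddle point between the two ends? What happens to that figure when the kind of energy changes? And where does the step end?

For the height we need a convention: barriers are counted from the reactant at its lowest located minimum; unless something else is named they are given in electronic energy, in the gas phase, at ωB97M-V/def2-TZVP//B3LYP-D3(BJ)/def2-SVP. On that footing the calculation gives a barrier of 17.6 kcal/mol in electronic energy above the reactant at its lowest located minimum at ωB97M-V/def2-TZVP//B3LYP-D3(BJ)/def2-SVP in the gas phase.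

The saddle point stays the same from here on, and only the accounting of its energy changes. We take the kinds one at a time.

Zero-point energy comes in next, with a barrier of 16.6 kcal/mol in electronic energy with zero-point energy above the reactant at its lowest located minimum at ωB97M-V/def2-TZVP//B3LYP-D3(BJ)/def2-SVP in the gas phase. Going from electronic energy to electronic energy with zero-point energy at B3LYP-D3(BJ)/def2-SVP in the gas phase moves the barrier, counted from the reactant at its lowest located minimum, by 0.9 kcal/mol, which counts as about the same.

The enthalpy of activation is the enthalpy of the saddle point minus that of the reactant, with the vibrational energy of each and its thermal share counted in.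

For this step the value is a barrier of 16.3 kcal/mol in enthalpy above the reactant at its lowest located minimum at ωB97M-V/def2-TZVP//B3LYP-D3(BJ)/def2-SVP in the gas phase. Going from electronic energy to enthalpy at B3LYP-D3(BJ)/def2-SVP in the gas phase lowers the barrier, counted from the reactant at its lowest located minimum, by 1.3 kcal/mol.

Now take free energy, where the calculation places a barrier of 17.8 kcal/mol in free energy (harmonic, 1 atm) above the reactant at its lowest located minimum at ωB97M-V/def2-TZVP//B3LYP-D3(BJ)/def2-SVP in the gas phase. Going from electronic energy to free energy (harmonic, 1 atm) at B3LYP-D3(BJ)/def2-SVP in the gas phase moves the barrier, counted from the reactant at its lowest located minimum, by 0.2 kcal/mol, which counts as about the same.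

Free energy still leaves two choices open, and the first is the treatment of the low modes. Here the step shows a barrier of 17.3 kcal/mol in free energy (low modes after Grimme, 1 atm) above the reactant at its lowest located minimum at ωB97M-V/def2-TZVP//B3LYP-D3(BJ)/def2-SVP in the gas phase.

The second choice is the standard state. With the harmonic treatment it gives a barrier of 17.8 kcal/mol in free energy (harmonic, 1 M) above the reactant at its lowest located minimum at ωB97M-V/def2-TZVP//B3LYP-D3(BJ)/def2-SVP in the gas phase. With the Grimme treatment it gives a barrier of 17.3 kcal/mol in free energy (low modes after Grimme, 1 M) above the reactant at its lowest located minimum at ωB97M-V/def2-TZVP//B3LYP-D3(BJ)/def2-SVP in the gas phase.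

That leaves the far end of the path. The step has a reaction energy in electronic energy between the minima at the two ends of the path at B3LYP-D3(BJ)/def2-SVP in the gas phase that comes to 0.4 kcal/mol. It also has a reaction energy in electronic energy between the minima at the two ends of the path at ωB97M-V/def2-TZVP//B3LYP-D3(BJ)/def2-SVP in the gas phase that comes to 0.1 kcal/mol.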